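`FC(F)(F)S[C:6]([O:2][CH2:3][CH:8]=[CH2:9])=[S:7]`

Six reacting atoms, O2, C3, C8, C9, S7 and C6, make up the ring at the saddle point of `FC(F)(F)S[C:6]([O:2][CH2:3][CH:8]=[CH2:9])=[S:7]>>FC(F)(F)S[C:6](=[O:2])[S:7][CH2:9][CH:8]=[CH2:3]`. At that saddle point the six atoms lie roughly as in the boat form of cyclohexane, not as in its chair form.

Reading the drawing from the left, C6 carries the trifluoromethylthio group, is joined to S7 by a double bond and is joined to O2 by a single bond. O2 bears the allylic chain, with C3 as its methylene end, then C8, and the double bond of the chain lies between C8 and C9. On the right of the arrow, S7 is bonded to C9, C6 is joined to O2 by a double bond, and the double bond of the chain lies between C3 and C8. S7-C9 forms and O2-C3 breaks. C6-O2 rises to a double bond, and S7-C6 drops to a single bond. In the chain, C3-C8 rises to a double bond, and C8-C9 drops to a single bond.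

As drawn, from left to right, this step is a concerted [3,3] rearrangement of an O-allylic thiono compound to the S-allylic thiolo compound.

The saddle point and the minima on both sides were optimised at B3LYP-D3(BJ)/def2-SVP, in the gas phase. Each other level in this discussion is a single point on those structures. Three questions stand open. How high is the barrier to this reorganisation at each level? How far does that number differ from one level to the next? What reaction energy does each level give?

Read every energy as electronic energy at B3LYP-D3(BJ)/def2-SVP in the gas phase unless the sentence names something else, and every barrier as measured from the reactant at its lowest located minimum.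

The differences come before the barriers, taken one level at a time. For the first of the other levels, with B3LYP-D3(BJ)/def2-SVP as the reference, M06-2X/def2-TZVP//B3LYP-D3(BJ)/def2-SVP gives a barrier, counted from the reactant at its lowest located minimum, that is 6.4 kcal/mol higher, in electronic energy in the gas phase. Next, with B3LYP-D3(BJ)/def2-SVP as the reference, PBE0-D3(BJ)/def2-TZVP//B3LYP-D3(BJ)/def2-SVP gives a barrier, counted from the reactant at its lowest located minimum, that is 2.6 kcal/mol higher, in electronic energy in the gas phase. The third case concerns a further functional and a further basis set: with B3LYP-D3(BJ)/def2-SVP as the reference, ωB97X-D/6-311+G(d,p)//B3LYP-D3(BJ)/def2-SVP gives a barrier, counted from the reactant at its lowest located minimum, that is 4.1 kcal/mol higher, in electronic energy in the gas phase.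

Now the barriers themselves. In the calculation, keeping the structures of the saddle point and of the minima on both sides as B3LYP-D3(BJ)/def2-SVP gave them, the barrier in electronic energy above the reactant at its lowest located minimum in the gas phase is 22.5 kcal/mol at B3LYP-D3(BJ)/def2-SVP, 23.6 kcal/mol at B3LYP/6-31G(d), 28.9 kcal/mol at M06-2X/def2-TZVP, 25.1 kcal/mol at PBE0-D3(BJ)/def2-TZVP and 26.6 kcal/mol at ωB97X-D/6-311+G(d,p). These numbers belong to this one saddle point and to these levels alone.

The two ends of the step remain, in the same order of levels. The calculation arrives at a reaction energy in electronic energy between the reactant and the product, each at its lowest located minimum at B3LYP-D3(BJ)/def2-SVP in the gas phase that comes to -13.2 kcal/mol. Beside it stands a reaction energy in electronic energy between the reactant and the product, each at its lowest located minimum at B3LYP/6-31G(d)//B3LYP-D3(BJ)/def2-SVP in the gas phase that comes to -12.7 kcal/mol. Next comes a reaction energy in electronic energy between the reactant and the product, each at its lowest located minimum at M06-2X/def2-TZVP//B3LYP-D3(BJ)/def2-SVP in the gas phase that comes to -13.3 kcal/mol. The series continues with a reaction energy in electronic energy between the reactant and the product, each at its lowest located minimum at PBE0-D3(BJ)/def2-TZVP//B3LYP-D3(BJ)/def2-SVP in the gas phase that comes to -15.5 kcal/mol. It closes with a reaction energy in electronic energy between the reactant and the product, each at its lowest located minimum at ωB97X-D/6-311+G(d,p)//B3LYP-D3(BJ)/def2-SVP in the gas phase that comes to -14.7 kcal/mol.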